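What barrier separates the substrate and the cyclohexyl azide from their cycloadduct, and how long are the two new bonds at the transition state?

The drawn structures come first: `c1cc(N2C(O[C@@H](Cn3nnc([C:8]#[CH:3])c3)C2)=O)cc(F)c1C1CCS(=O)(=O)CC=1.[N+:1](=[N:6]C1CCCCC1)=[N-:7]>>C1CC([n:6]2[cH:3][c:8]([n:7][n:1]2)-c2nnn(c2)C[C@@H]2OC(=O)N(C2)c2ccc(C3CCS(=O)(CC=3)=O)c(c2)F)CCC1`. In the substrate, C3 carries one hydrogen and is triple-bonded to C8, and C8 is joined to a triazole ring. The rest of that molecule holds a five-membered carbamate ring, a fluorinated aryl ring and a six-membered sulfone ring. In the cyclohexyl azide, N6 bears the cyclohexyl ring and is joined to the central nitrogen N1, which is joined to the terminal nitrogen N7. In the product, C3-N6 and C8-N7 are new bonds, and C3, C8, N7, N1 and N6 make up a second triazole ring.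

In kind, the step is a cycloaddition of an azide to a terminal alkyne that gives the 1,4-triazole.

The forecaster saw the drawings, the changing bonds, the method and the questions, but no number. The forecaster reasoned that both new bonds would form in one cyclic transition state. The forecaster argued that the barrier would come mainly from distortion: the azide would have to bend from linearity and the alkyne would have to bend its substituents away. The forecaster thought the triazolyl group would lower the barrier slightly. The forecaster judged that the carbamate, fluoroaryl and sulfone parts would have little direct effect. The forecaster assumed that contact between the cyclohexyl group and the heteroaromatic substituent would stabilise the transition state a little. The forecaster concluded that the barrier would be a little below that of a simple azide and alkyne pair.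

For the lengths, the forecaster pictured a slight difference between the two forming bonds. The forecaster reasoned that N6 could approach C3 closely because C3 carried only hydrogen. The forecaster expected C8 to keep more of its alkyne character because it was substituted and conjugated. The forecaster concluded that C3-N6 would be slightly shorter than C8-N7.

A neural network potential named OrbMol v2 provided both geometries and energies. The potential aims to copy ωB97M-V/def2-TZVPD. Energies and geometries both carry a correction from a small network trained on like steps at the potential's target DFT level. The measure is gas-phase electronic energy, from the separated molecules.

Comparing the two sides of the step gives a reaction energy that comes to -79.3 kcal/mol between the separate, relaxed molecules of the two sides. For the transition state, the calculation finds an activation barrier of 16.7 kcal/mol. The blind guess of 18.0 kcal/mol for the barrier proved 1.3 kcal/mol too high. The barrier comes from a single initial conformer.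

The charges and the Wiberg bond orders stem from GFN2-xTB. The two new bonds show a C3-N6 bond order of 0.26 in the transition structure and a C8-N7 bond order of 0.23. The alkyne unit shows a C3-C8 bond order of 2.54. The azide chain shows an N6-N1 bond order of 1.48 and an N1-N7 bond order of 2.09.

Now the lengths. The finished triazole has a C3-N6 separation of 1.35 Å at the path's end and a C8-N7 distance of 1.36 Å at the product end of the path. The saddle point itself has C3-N6 of length 2.10 Å in the transition state. The forecast of 2.15 Å for C3-N6 proved 0.05 Å too long. The other new bond comes in at a C8-N7 distance of 2.23 Å at the transition state. The forecast of 2.22 Å for C8-N7 ended up 0.01 Å too short.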